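Which bonds have to be made and broken in `COC(=O)c1ccc(-[n:3]2[n:8][c:6](C)[o:4][c:9]2=O)cc1>>COC(=O)c1ccc([N-:3][N+:8]#[C:6]C)cc1.O=[C:9]=[O:4]`, and what barrier does this step carry? As drawn, from left to right, this step is a loss of carbon dioxide from a 1,3,4-oxadiazol-2(3H)-one to a nitrile imine. The reactant `COC(=O)c1ccc(-[n:3]2[n:8][c:6](C)[o:4][c:9]2=O)cc1` is a five-membered heterocycle with a carbonyl group in the ring and two neighbouring ring nitrogens. The ring runs N3, N8, C6, O4, C9 and back to N3. As drawn, N8 and C6 share the one ring double bond, and the other ring bonds are single. C9 bears an exocyclic carbonyl oxygen, C6 a methyl group, and N3 a benzene ring whose para position holds a methyl ester group. The benzene ring and the ester carry no labels, and none of their bonds changes in the drawn reaction. Two bonds break, C6-O4 and N3-C9, and both are single ring bonds. No bond forms between atoms that are unconnected in the reactant. The ring comes apart into two fragments, with N3, N8 and C6 in one and C9 and O4 in the other. C9-O4 rises to a double bond, and the fragment holding C9, O4 and the carbonyl oxygen is `O=[C:9]=[O:4]`, with C9 doubly bonded to each oxygen. The other fragment is `C[C:6]#[N+:8][N-:3]c1ccc(C(=O)OC)cc1`. New in it are a triple bond between C6 and N8 and a pair of formal charges, positive on N8 and negative on N3. C6 now has the methyl group and N8 as its two neighbours, and N3 has the benzene ring and N8. Gas phase, electronic energies, barriers from the reactant at its lowest located minimum; the geometries come from B3LYP-D3(BJ)/def2-SVP. 53.3 kcal/mol at B3LYP/def2-SVP, 53.5 kcal/mol at B3LYP-D3(BJ)/def2-SVP: this step's barrier moves by +0.2 kcal/mol between the two. Among the 54 steps of its class computed alike the median move is +0.1 kcal/mol; between -0.1 kcal/mol and +0.2 kcal/mol lie eight of ten: this step lies at the upper edge of that span. The class's median move, +0.1 kcal/mol, is small: what counts on a next step of this class computed alike is the allowance: the barrier at B3LYP/def2-SVP with the median added came within 0.2 kcal/mol of the barrier at B3LYP-D3(BJ)/def2-SVP in eight of ten or more of these steps. For this step the sum is 53.4 kcal/mol and the barrier at B3LYP-D3(BJ)/def2-SVP 53.5 kcal/mol: 0.1 kcal/mol apart, within the allowance; without the median added the miss is 0.2 kcal/mol; this step is itself among the 54 steps counted.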